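`CCC[C:8]#[N+:4][S-:2].c1cncc([C:6]#[CH:1])c1`

The question is how high the barrier stands when `CCC[C:8]#[N+:4][S-:2]` adds across each of four terminal alkynes, and which other quantity changes from member to member along with it.

On `CCC[C:8]#[N+:4][S-:2]`, C8 carries the propyl group and is bonded to N4, which in turn carries S2. On each alkyne, C1 carries only a hydrogen and C6 carries the group that varies. That group therefore stands directly on a reacting atom. Two bonds form in every member, C8-C1 and S2-C6, as in `CCC[C:8]#[N+:4][S-:2].c1cncc([C:6]#[CH:1])c1>>CCC[c:8]1[n:4][s:2][c:6](-c2cccnc2)[cH:1]1`. Each product is a five-membered ring with sulfur and nitrogen as neighbours, and one ring carbon bearing hydrogen lies between the carbon with the propyl group and the carbon with the varied group.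

Four alkynes supply the varied group: the 3-pyridyl group in `C#Cc1cccnc1`, the 3-furyl group in `C#Cc1ccoc1`, the 2-thienyl group in `C#Cc1cccs1` and the difluoromethyl group in `C#CC(F)F`. Three of these groups are rings joined to the alkyne through a ring carbon. The difluoromethyl group is an open carbon bearing two fluorines and a hydrogen. The 3-pyridyl group has six ring atoms, one of them nitrogen, while the 3-furyl and 2-thienyl groups have five ring atoms, one of them oxygen and sulfur respectively. In the 3-pyridyl and 3-furyl groups, one carbon separates the ring heteroatom from the carbon joined to the alkyne. In the 2-thienyl group, the ring sulfur is bonded directly to that carbon.

The forecaster reasoned that the alkyne with the lowest empty orbital would react fastest. It reasoned that the 3-pyridyl group would pull density from the alkyne and would also delocalize the charge building at C6. The forecaster expected that this double action would give the easiest case. The forecaster judged that the difluoromethyl group would lower that orbital by induction alone and would come second. The forecaster expected that the 2-thienyl group would raise that orbital, but it reasoned that strong conjugation through the ring carbon next to sulfur would still put this member third. The forecaster expected that the 3-furyl group would neither lower the orbital nor delocalize the transition state effectively and would have the highest barrier.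

Now to the calculation. What follows is electronic energy at ωB97M-V/def2-TZVP on geometries from B3LYP-D3(BJ)/def2-SVP in the gas phase wherever nothing else is named, with each barrier counted from the complex of the two partners. On the sequence of barriers, the blind forecast that the barriers would rise in the order the 3-pyridyl member, the difluoromethyl member, the 2-thienyl member and the 3-furyl member does not hold: in rising order of the barrier in electronic energy above the complex of the two partners at ωB97M-V/def2-TZVP//B3LYP-D3(BJ)/def2-SVP in the gas phase: the difluoromethyl member, 15.2 kcal/mol; the 3-furyl member, 18.9 kcal/mol, and the 2-thienyl member, 19.4 kcal/mol, and the 3-pyridyl member, 19.6 kcal/mol, about the same. The four barriers cover a range of 4.4 kcal/mol between the lowest and the highest value of the barrier in electronic energy above the complex of the two partners at ωB97M-V/def2-TZVP//B3LYP-D3(BJ)/def2-SVP in the gas phase in the series.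

Which other quantity changes from member to member? For the reaction energy, in rising order of the reaction energy in electronic energy between the minima at the two ends of the path at ωB97M-V/def2-TZVP//B3LYP-D3(BJ)/def2-SVP in the gas phase: the difluoromethyl member, -81.0 kcal/mol; the 3-furyl member, -77.5 kcal/mol, and the 2-thienyl member, -77.1 kcal/mol, and the 3-pyridyl member, -76.5 kcal/mol, about the same.

The next subject is the pair of forming bonds, and here the bond orders are of Wiberg's kind, in the IAO basis, at B3LYP-D3(BJ)/def2-SVP. The transition state is early in all four members. C8-C1 has covered 20% of the way to its product bond order at the transition state of the 3-pyridyl member, and S2-C6 has covered 14% of the way to its product bond order. Turning to the 3-furyl member, C8-C1 has covered 20% of the way to its product bond order at the transition state of the 3-furyl member, and S2-C6 has covered 16% of the way to its product bond order. With the 2-thienyl group on C6, C8-C1 has covered 19% of the way to its product bond order at the transition state of the 2-thienyl member, and S2-C6 has covered 15% of the way to its product bond order. For the difluoromethyl group, C8-C1 has covered 18% of the way to its product bond order at the transition state of the difluoromethyl member, and S2-C6 has covered 17% of the way to its product bond order. At the transition state of the difluoromethyl member, C8-C1 and S2-C6 are about equally far along.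

How evenly do the two bonds change across the four members? In rising order of the synchronicity at the transition state: the 3-pyridyl member, 0.83; the 2-thienyl member, 0.89, and the 3-furyl member, 0.90, about the same; the difluoromethyl member, 0.97.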